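`COc1cccc([N:5]2[CH2:7][C:1]2(C#N)C#N)c1>>COc1cccc([N+:5](=[CH2:7])[C-:1](C#N)C#N)c1`

`N#Cc1cccc([N:5]2[CH2:7][C:1]2(C#N)C#N)c1>>N#Cc1cccc([N+:5](=[CH2:7])[C-:1](C#N)C#N)c1`

Each of the two reactions drawn here, read from left to right, is a ring opening of an aziridine to an azomethine ylide.

The single change between the two structures lies on the benzene ring attached to N5: the 3-methoxyphenyl member carries a methoxy group at the meta position of that ring, and the 3-cyanophenyl member carries a cyano group there. Each reactant is an aziridine, a saturated three-membered ring of one nitrogen and two carbon atoms. In both members the ring atoms are N5, the methylene carbon C7 and the quaternary carbon C1, which bears two cyano groups; the substituted benzene ring is the third substituent on N5. The changed group stands on none of the reacting atoms and next to none of them: two ring carbons lie between N5 and the carbon that carries it. In both reactions C1-C7 breaks, which opens the aziridine ring. N5-C7 rises to a double bond, and N5 and C1 stay joined by a single bond. The product of each member is an open-chain azomethine ylide in which N5 bears a formal positive charge and C1 a formal negative charge. C7 ends as a terminal methylene group on N5, C1 keeps both its cyano groups, and the benzene ring stays on N5 with its methoxy or cyano group untouched.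

Which barrier is the lower is said only for gaps over 1.0 kcal/mol; electronic energy and the level B3LYP-D3(BJ)/def2-SVP apply to every barrier here; both media use one set of geometries, optimised in the gas phase; both members' barriers are counted from the reactant at its lowest located minimum. The 3-methoxyphenyl member comes to a barrier of 24.0 kcal/mol in the gas phase, the 3-cyanophenyl member to one of 25.2 kcal/mol: the two lie 1.2 kcal/mol apart, and the 3-methoxyphenyl member has the lower barrier. In a conductor-like polarizable continuum model of toluene, the 3-methoxyphenyl member has a barrier of 23.2 kcal/mol and the 3-cyanophenyl member one of 24.2 kcal/mol; with 1.0 kcal/mol between the two, the barriers are too close to call. The 3-methoxyphenyl member's barrier moves by -0.8 kcal/mol from the gas phase to the conductor-like model of toluene, the 3-cyanophenyl member's by -1.0 kcal/mol; taken as the 3-cyanophenyl member's barrier less the 3-methoxyphenyl member's, the gap is +1.2 kcal/mol in the gas phase and +1.0 kcal/mol in the conductor-like model of toluene, a move of 0.2 kcal/mol. Among 90 counted pairs that 50 reactions of the class form, a gap moves by 0.1 kcal/mol in the median where a barrier moves by 0.9 kcal/mol (sizes alone), and by 0.1 kcal/mol or less in eight pairs of ten; where the gap is called in the gas phase, in 16 pairs, the order holds in the conductor-like model of toluene in 15, turns in none and is too close to call in 1; this pair is among those counted. As for a further pair of this class, the gap in the gas phase stands for the gap in the conductor-like model of toluene, give or take 0.1 kcal/mol in eight cases of ten; a single barrier is another matter: its median move, 0.9 kcal/mol, is at least twice the gap's, 0.1 kcal/mol; none of these numbers says how accurate the continuum model is. Here the gap moves by 0.2 kcal/mol, which is beyond the allowance of 0.1 kcal/mol; the pair's order, called in the gas phase, comes too close to call in the conductor-like model of toluene.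

How often such an estimate holds was counted on some computed cases of the class; for further cases it may hold less often.

On the same geometries the more reliable ωB97M-V/def2-TZVP gives gas-phase barriers of 31.9 kcal/mol for the 3-methoxyphenyl member and 33.4 kcal/mol for the 3-cyanophenyl member.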